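Notes to self on this cycloaddition step, forecast against calculation. The forecaster could see the structures, the bonds that change, the level and the medium. It could see no number from the calculation: no energy, no distance, no bond order.

The reaction as drawn: `C/[N+:9]([CH2-:2])=[CH:3]/C.C[C:4]#[C:8]C1OCCO1>>C[N:9]1[CH2:2][C:4](C)=[C:8](C2OCCO2)[C@@H:3]1C`.

The step drawn here, read from left to right, is a 1,3-dipolar cycloaddition of an azomethine ylide to an alkyne.

Partner A is `[CH2-:2]/[N+:9](C)=[CH:3]\C`, which bears C2, C3 and N9, and partner B is `C[C:4]#[C:8]C1OCCO1`, which bears C4 and C8.

Reading the drawing: partner A has a methylene end at C2 and a methyl-bearing carbon at C3, with a methyl group on N9 between them. Partner B carries a methyl group on C4 and the dioxolane ring on C8. Two bonds form, C3-C8 and C2-C4. On the right the product has a five-membered ring made of N9, C2, C4, C8 and C3. C3-N9 drops to a single bond, and C8-C4 is drawn triple on the left and double on the right.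

Now the forecaster's line of thought. The forecaster judged partner B to be essentially neutral in electron demand. It reasoned that partner A would have to do the work through its high-lying filled orbital. The forecaster pictured the complex of the two partners as the starting point, with the entropy penalty partly paid. It expected the approach to go on costing organisation, and that cost would feed into its barrier estimate. The forecaster reasoned that the bare C2 would be the more nucleophilic end. The forecaster thought C3-C8 would be the longer forming bond, pairing the two more encumbered carbons. It expected C2-C4 to be the shorter one at the transition state. The forecaster reasoned that the unactivated alkyne would put the transition state on the early side of the path, but that reason is mistaken: a less reactive partner tends, if anything, to make a transition state later. Both distances should stay beyond the final single-bond length.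

On to the calculation, beginning with geometry. The optimised saddle point has a C3-C8 distance of 2.47 Å at the transition state. The forecast of 2.45 Å for C3-C8 was 0.02 Å too short, which counts as a hit. The other new bond comes out with a C2-C4 distance of 2.47 Å. The forecast of 2.25 Å for C2-C4 was 0.22 Å too short. Once the ring is closed, the structure has a C3-C8 distance of 1.52 Å at the product end of the path and a C2-C4 distance of 1.51 Å.

How far have the bonds come at the saddle point? Bond orders are Wiberg bond orders in the IAO basis and charges are IAO charges, at B3LYP-D3(BJ)/def2-SVP. The new bonds appear there as C3-C8 with a bond order of 0.20 at the transition state and C2-C4 with a bond order of 0.23. The old framework of the partners shows C3-N9 with a bond order of 1.34, C8-C4 with a bond order of 2.53 and C2-N9 with a bond order of 1.31. C3-C8 stands at 20% of its change in bond order, and C2-C4 stands at 22% of its change in bond order. On average the two forming bonds stand at 21% of their change in bond order. The blind forecast that the transition state would be early holds: this is an early transition state. C2-C4 and C3-C8 are about equally far along at the transition state, and along the path the bonds change in one stage.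

Next, the electrons moving between the two molecules. The gap from the HOMO of partner B to the LUMO of partner A at B3LYP-D3(BJ)/def2-SVP, 7.1 eV, is larger than the gap from the HOMO of partner A to the LUMO of partner B at B3LYP-D3(BJ)/def2-SVP, 4.9 eV. At the saddle point, partner A has given up 0.17 e of charge at the transition state, and partner B has taken up 0.17 e of charge at the transition state.

Energies come last in these notes. The setting, unless another is named: free energy (harmonic, 1 atm), ωB97M-V/def2-TZVP//B3LYP-D3(BJ)/def2-SVP, the gas phase, with a barrier measured from the complex of the two partners. Between the two ends of the path the calculation has a -71.7 kcal/mol reaction energy between the minima at the two ends of the path, in free energy (harmonic, 1 atm) at ωB97M-V/def2-TZVP//B3LYP-D3(BJ)/def2-SVP in the gas phase.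

Does a surrounding continuum move the barrier? The barrier, counted from the complex of the two partners, moves by 0.7 kcal/mol on the way from the gas phase into the SMD (solvation model based on density) continuum model of toluene, at B3LYP-D3(BJ)/def2-SVP, in electronic energy: the two values count as about the same. The barrier, counted from the complex of the two partners, rises by 1.1 kcal/mol on the way from the gas phase into the SMD (solvation model based on density) continuum model of acetonitrile, at B3LYP-D3(BJ)/def2-SVP, in electronic energy.

Finally, the barrier itself, level by level. The barrier in free energy (harmonic, 1 atm) above the complex of the two partners in the gas phase, always with the saddle point and the minima on both sides as optimised at B3LYP-D3(BJ)/def2-SVP, comes to 9.1 kcal/mol at B3LYP-D3(BJ)/def2-SVP, 10.1 kcal/mol at B3LYP/6-31G(d), 7.8 kcal/mol at B3LYP-D3(BJ)/6-31G(d), 10.5 kcal/mol at M06-2X/6-311+G(d,p) and 10.2 kcal/mol at ωB97M-V/def2-TZVP. The blind forecast of 19.5 kcal/mol for the barrier in free energy (harmonic, 1 atm) above the complex of the two partners at ωB97M-V/def2-TZVP//B3LYP-D3(BJ)/def2-SVP in the gas phase was 9.3 kcal/mol too high.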